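The bonds to make and break can be read from `CC[O:4][CH2:1][C:5]#[CH:8]>>CC[O:4][CH:8]=[C:5]=[CH2:1]`: O4-C8 forms and O4-C1 breaks. The steps of one class all share one pattern of changing bonds between the same elements; in this step a carbon-oxygen bond forms, a carbon-oxygen bond breaks, a carbon-carbon single bond becomes a double bond and a carbon-carbon triple bond becomes a double bond; the members are steps that start from one molecule, taken from two public data sets and computed anew. In the steps of one class the same bonds change and the same ones share an atom; the members have at most 8 non-hydrogen atoms. Reactant and product are isomers. The starting molecule is an ether: O4 bears an ethyl group on one side and, on the other, a propargyl group through its methylene carbon C1, which carries two hydrogens. C1 is joined by a single bond to C5, and C5 by a triple bond to C8, the end of the chain, which carries one hydrogen. C1 and C8 are both neighbours of C5, and O4 starts on the one and ends on the other. At the saddle point the reacting atoms O4, C1, C5 and C8 form a ring of four atoms. In the carbon chain, C5-C8 drops to a double bond and C1-C5 rises to a double bond. The product is an ethyl ether of an allene: C5 now stands between two double bonds and bears no hydrogen, C8 bears O4 and its one hydrogen, and C1 is a methylene end with no oxygen on it. B3LYP-D3(BJ)/def2-SVP, gas phase, for energies, geometries and harmonic frequencies alike; in this class one molecule passes through the saddle point, and both barriers count from the minimum at the reactant end of the path. Zero-point energy is what a molecule's vibrations keep at absolute zero; a barrier takes in its change from starting point to saddle point. -1.6 kcal/mol: that is the correction of this step, whose barrier is 67.5 kcal/mol in electronic energy and 65.9 kcal/mol with zero-point energy. -1.7 kcal/mol is the median correction over 33 of the class's steps, and -2.1 kcal/mol to -1.5 kcal/mol holds four in five of them; the step told here lies inside that range. An estimate for a further step of the class: its electronic barrier with 1.7 kcal/mol taken off, give or take 0.4 kcal/mol; at least four counted steps in five bear that out. The rule's answer for this step is 65.8 kcal/mol, the calculated barrier 65.9 kcal/mol; they part by 0.1 kcal/mol: inside the margin.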